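Here are today's two cases, and you get both drawings at once. The first reaction is `CC1(C)CO[CH:2]=[N:4]1>>CC1(C)C[O+]=[C-:2][NH:4]1` and the second reaction is `[H]/[N:3]=[C:11](/[C:7](C)=[CH:12]\C)[NH2:5]>>C[CH:12]([C:7](C)=[C:11]=[NH:3])[NH2:5]`. They share no molecule and no atom label, and a label tells you at once which of the two we are talking about.

Turn to the first reaction. What goes in is `CC1(C)CO[CH:2]=[N:4]1`. It is a ring of five atoms: a carbon that carries two methyl groups, a methylene group, an oxygen, a carbon with one hydrogen, and a nitrogen that closes the ring back to the dimethyl carbon. The carbon with the hydrogen is C2, the hydrogen is H2, and the nitrogen is N4. C2 stands between the ring oxygen and N4, and it is drawn with a double bond to N4. N4 has no hydrogen at the start. Which bonds change? The C2-H2 bond breaks and the N4-H2 bond forms. H2 leaves the carbon and ends on the nitrogen next to it. The C2-N4 bond drops to a single bond. The three atoms C2, N4 and H2 are the reacting atoms, and at the saddle point they form a ring of three. What comes out is `CC1(C)C[O+]=[C-:2][NH:4]1`. The ring of five is still there, with the two methyl groups and the methylene group untouched. N4 now bears the former H2. C2 bears no hydrogen at all; it is drawn with a negative formal charge, and the oxygen beside it is drawn with a positive formal charge and a double bond to C2. New at the end, then, are a bond from nitrogen to hydrogen and a ring carbon with only two neighbours. Count the bonds to hydrogen in the starting ring while you are there: six in the two methyl groups, two in the methylene group, and the one on C2. That is nine.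

Each barrier is counted from the minimum at the reactant end of the path; all stand at ωB97M-V/def2-TZVP on geometries from B3LYP-D3(BJ)/def2-SVP in the gas phase. Temperature 298.15 K; zero-point and thermal terms from a frequency calculation at B3LYP-D3(BJ)/def2-SVP. The first reaction's barrier in kcal/mol: electronic energy 70.0; with zero-point energy 66.2; enthalpy 66.2; free energy (harmonic, 1 atm) 66.6; free energy (low modes after Grimme, 1 M) 66.3.

Now the second reaction. What goes in is `[H]/[N:3]=[C:11](/[C:7](C)=[CH:12]\C)[NH2:5]`, an open chain. At its centre is C11. C11 is drawn with a double bond to N3, a nitrogen with one hydrogen; it carries the amino group N5; and it is joined to C7. C7 carries a methyl group and is drawn with a double bond to C12, and C12 carries one hydrogen and a methyl group. The amino group is what moves. The C11-N5 bond breaks and the N5-C12 bond forms. The C7-C12 bond drops to a single bond, and the C11-C7 bond rises to a double bond. N5 keeps both of its hydrogens throughout, and every carbon keeps its own. At the saddle point four of the five named atoms, N5, C12, C7 and C11, form a ring, and N3 stands outside it. What comes out is `C[CH:12]([C:7](C)=[C:11]=[NH:3])[NH2:5]`. C12 is now a carbon with four single bonds, to N5, to C7, to its methyl group and to its hydrogen. C11 has two neighbours, C7 and N3, and is drawn with a double bond to each. New at the end are the carbon-nitrogen bond at C12 and one of the two double bonds that meet at C11; gone is the amino group from C11. Count the bonds to hydrogen in the starting chain too: one on N3, two on N5, three in each of the two methyl groups, one on C12. That is ten.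

The barrier of the second reaction, kind by kind, in kcal/mol: 67.4 (electronic energy), 65.6 (with zero-point energy), 65.1 (enthalpy), 66.2 (free energy, harmonic, 1 atm), 65.9 (free energy, low modes after Grimme, 1 M). A move of the standard state from 1 atm to 1 M changes neither free-energy barrier: one species goes in and one saddle point comes out in each reaction. The low modes' treatment after Grimme moves the first reaction's barrier by -0.3 and the second's by -0.3 kcal/mol in the last step, apart from the standard state.

Put the two drawings next to each other. Alike: each has a carbon-nitrogen double bond at the place where things happen, each moves one group from one atom to another within the same molecule, and each leaves a carbon with two neighbours. Unalike: one molecule is a ring with an oxygen in it and the other is a chain with two nitrogens; in one the group that moves is a single hydrogen, which goes to the atom next door, in the other it is a whole amino group, which goes two atoms along; the reacting atoms close a ring of three in one case and of four in the other. Of all these points of likeness and unlikeness, take the moving group: in the first reaction a hydrogen is among the atoms whose bonds form or break, in the second reaction none is; both start from one molecule and end as one.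

For the ring whose hydrogen goes from C2 to N4, the calculation finds that the first reaction's zero-point step, -3.8 kcal/mol, lies between the first and the last tenth of the 624 reactions from one molecule, where a hydrogen goes from carbon to nitrogen: median -3.9, first and last tenth -4.9 and -3.1 kcal/mol. In the chain whose amino group goes from C11 to C12, -1.8 kcal/mol is the second reaction's zero-point step; the 2,894 reactions from one molecule with no hydrogen among the atoms whose bonds form or break, whose changing bonds close a ring of four, have a median of -1.9, with the first tenth at -3.3 and the last at -0.8 kcal/mol: it lies between the two tenths. Set the ring and the chain side by side: with zero-point energy the first reaction's barrier changes by -3.8 and the second reaction's by -1.8 kcal/mol: the lower step, by 2.0 kcal/mol, is the first reaction's. Go back to the bonds to hydrogen that you counted off the drawings, nine in the ring and ten in the chain: the first reaction has nine modes above 2,500 cm-1 in the reactant and eight at the saddle point; the second has ten and ten; in both the first count equals the number of bonds to hydrogen atoms; in the first reaction one bond to hydrogen breaks, C2-H2, and one such mode is missing at the saddle point; in the second reaction none breaks and none is missing. Of the bonds to hydrogen and of everything else in the two molecules the computed result is that the modes above 2,500 cm-1 move the first reaction's barrier by -4.5 and the second's by -1.0 kcal/mol: the first reaction's part is the lower by 3.5 kcal/mol; all other modes together move the first's by +0.7 and the second's by -0.8 kcal/mol. For our pair, the ring with its moving hydrogen and the chain with its moving nitrogen group, as in 79 of 100 pairs of this kind, the reaction with a hydrogen among the atoms whose bonds form or break has the lower zero-point step. The modes above 2,500 cm-1 are the stretches of the bonds to hydrogen; in the first reaction the hydrogen whose bond breaks has no such stretch at the saddle point, and that stretch's zero-point energy comes off the barrier. Lastly, for the ring and the chain, the first reaction's barrier is the higher by 2.6 kcal/mol in electronic energy; in free energy (low modes after Grimme, 1 M) no more than 1.0 kcal/mol lies between the two.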